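`[Rh+2:4]<-1<-2<-3<-4(<-[c]5(C)[c]1([c-]2([c]4([c]35C)C)C)C)(<-[n:3]1n(c(=O)ccc1-c1cccc[cH:1]1)CCC#N)[O:5]C(C)=[O:6]`

The organic partner is a pyridazinone, held on Rh4 through its ring nitrogen N3. The neighbouring ring nitrogen carries a cyanoethyl chain, the ring carbonyl lies next to that nitrogen, and the ring carbon on the other side of N3 carries a phenyl group whose ortho carbon C1 bears H1. The step is drawn here: `[Rh+2:4]<-1<-2<-3<-4(<-[c]5(C)[c]1([c-]2([c]4([c]35C)C)C)C)(<-[n:3]1n(c(=O)ccc1-c1cccc[cH:1]1)CCC#N)[O:5]C(C)=[O:6]>>[Rh+2:4]1<-2<-3<-4<-5(<-[c]6([c]5([c-]2([c]3([c]64C)C)C)C)C)(<-[n:3]2c(ccc(=O)n2CCC#N)-c2cccc[c:1]21)<-[O:5]=C(C)[OH:6]`. The step is a carbon-hydrogen cleavage at rhodium in which a bound carboxylate takes the hydrogen. At the start Rh4 bears pentamethylcyclopentadienyl and acetate. Both geometries and energies are those of a neural network potential named OrbMol v2. Within the acetate, O5 is the oxygen bonded to Rh4 and O6 is the carbonyl oxygen. At the start C1 touches Rh4, although the drawing gives no bond. The start is the form with one arm of the carboxylate free, and the cost of reaching it from the chelate is not counted. The whole is a cation with one charge, computed without a counterion. By the drawing, Rh4-C1 and H1-O6 form, and C1-H1 breaks. The end form contains a metallacycle through Rh4, N3 and C1, and acetic acid sits on Rh4 through O5.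

The forecaster, given the structures, the kind of step and a remark on the starting form and no number, took the metal for a cationic, electron-rich half-sandwich centre whose methylated ring crowded one face and left the other sites to the ring nitrogen and the acetate. It noted that the acetate, held by one oxygen, already pointed O6 towards H1, and it read the contact at C1 as a pre-organised arene complex. It argued that the price of opening the chelate and bringing the aryl ring to the metal had already been paid, and it looked for a modest barrier. It pictured a concerted step in which the cationic metal acidified the arene carbon, with proton transfer well advanced at the transition state, Rh4-C1 nearly formed, and the hydrogen roughly midway between C1 and O6. It weighed the strong aryl-rhodium bond and the unstrained metallacycle against the lost carbon-hydrogen bond and the weaker hold of neutral acetic acid on the metal. It reasoned that the carbonyl contact, the charge on rhodium and a possible hydrogen contact would keep the acid in place, and it settled on a mildly downhill step. It set aside the cyanoethyl chain and the ring carbonyl as too remote to matter.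

What did the calculation find for the new metal-carbon bond? Rh4-C1 moves from 2.59 Å at the start to 2.23 Å in the transition state and to 2.03 Å at the end. The guess of 2.21 Å for Rh4-C1 in the transition state was 0.02 Å too short. How far has the hydrogen travelled? C1-H1 is 1.09 Å at the start and 1.32 Å at the saddle point. The guess of 1.33 Å for C1-H1 at the saddle point ended up 0.01 Å too long. H1-O6 moves from 1.35 Å in the transition state to 0.98 Å at the end. The angle C1-H1-O6 measures 164° at the saddle point. The angle N3-Rh4-C1 is 77° in the transition structure and 78° at the end. At the transition state Rh4-N3 measures 2.15 Å; it is 2.20 Å at the start and 2.14 Å at the end. Rh4-O5 is 2.06 Å at the start, 2.10 Å at the transition state and 2.16 Å at the end. OrbMol v2 approximates ωB97M-V/def2-TZVPD, and a small network taught at this level on like steps corrected its electronic energies. The electronic energies hold no zero-point energy, while a hydrogen moves in this step. The measure is gas-phase electronic energy, from the first minimum. The path crosses a saddle point 12.5 kcal/mol above the start. One initial conformer underlies the barrier. The forecast of 9.5 kcal/mol for the barrier came out 3.0 kcal/mol too low. How does the energy profile end? The second minimum sits 6.5 kcal/mol below the first. The guess for the end minus the start, -4.0 kcal/mol, turned out 2.5 kcal/mol too high. The profile also gives a return barrier of 19.0 kcal/mol. The earlier and later steps of the cycle were left out.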